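The forecaster thought at once of an allyl group moving from nitrogen to carbon through a ring of six reacting atoms. The starting material is `CCC[C:8]([N:1](C)[CH2:5][CH:3]=[CH2:6])=[CH2:9]`, and what comes out is `CCC/[C:8](=[N:1]\C)[CH2:9][CH2:6][CH:3]=[CH2:5]`. Reading the two drawings side by side shows the bookkeeping. N1-C5 breaks and C9-C6 forms. C8-N1 rises to a double bond, and so does C5-C3. C9-C8 drops to a single bond, and C3-C6 does likewise. The path in question passes through a boat arrangement of the six atoms.

On the barrier, the forecaster reasoned that the lone pair on nitrogen would push electron density toward C9 and so help the new carbon-carbon bond along. It thought that the bond from nitrogen to the allyl carbon would give way readily. The forecaster argued that the boat would eclipse the two three-atom fragments and press the propyl and methyl groups toward one another, so the boat should cost more than a chair. The barrier it guessed was reached by adding that penalty to what it pictured for a chair.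

On the geometry, the forecaster reasoned that a step releasing energy, helped by the lone pair, should reach its saddle point at moderate distortion. The forming bond was expected to be still long there, and the breaking bond was expected to be clearly stretched. The forecaster concluded that the transition state would be central.

Now to the computed structure and its distances. The new carbon-carbon contact appears as C9-C6 at 2.16 Å at the transition state, on its way to C9-C6 at 1.54 Å at the product end of the path. For this distance, the blind forecast of 2.25 Å for C9-C6 at the transition state came out 0.09 Å too long, which counts as a hit. The bond from nitrogen to the allyl group starts with N1-C5 at 1.45 Å at the reactant end of the path, and the saddle point has N1-C5 at 1.93 Å at the transition state. The forecast of 1.98 Å for N1-C5 came out 0.05 Å too long, which counts as a hit.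

Lengths are one way to see where the saddle point lies; bond orders are another. A word on definitions: the bond orders are of Wiberg's kind, in the IAO basis and the charges are IAO charges, at B3LYP-D3(BJ)/def2-SVP. By that count, C9-C6 has covered 43% of the way to its product bond order at the transition state, and N1-C5 has covered 50% of the way to its product bond order. The four bonds that only shift their order can be looked at as well: the optimised saddle point carries a C8-N1 bond order of 1.45 and a C9-C8 bond order of 1.40 on the enamine side. On the allyl side it has a C5-C3 bond order of 1.39 and a C3-C6 bond order of 1.45. As for the course of the change, along the path the bonds change in one stage. Regarding the position of the saddle point, the blind forecast that the transition state would be central holds: this is a central transition state.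

What remains is the height of the climb. The convention comes first: barriers are counted from the reactant at its lowest located minimum; unless something else is named they are given in electronic energy with zero-point energy, in the gas phase, at ωB97M-V/def2-TZVP//B3LYP-D3(BJ)/def2-SVP. The whole rearrangement has a reaction energy in electronic energy with zero-point energy between the separate, relaxed molecules of the two sides at ωB97M-V/def2-TZVP//B3LYP-D3(BJ)/def2-SVP in the gas phase that comes to -7.0 kcal/mol. To get over the boat saddle point, the calculation finds a barrier of 42.2 kcal/mol in electronic energy with zero-point energy above the reactant at its lowest located minimum at ωB97M-V/def2-TZVP//B3LYP-D3(BJ)/def2-SVP in the gas phase. Set against that number, the blind forecast of 31.0 kcal/mol for the barrier in electronic energy with zero-point energy above the reactant at its lowest located minimum at ωB97M-V/def2-TZVP//B3LYP-D3(BJ)/def2-SVP in the gas phase came out 11.2 kcal/mol too low.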